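`CC(C)[C:6]1=[CH:8][C@H:7](C)[C:5](=[O:4])[CH2:3]1`

The carbonyl carbon C5 has two ring neighbours. C7 bears a methyl group and a hydrogen and is a drawn stereocentre, and C3 is a methylene carbon attached to C6, which bears an isopropyl group. The step as drawn is `CC(C)[C:6]1=[CH:8][C@H:7](C)[C:5](=[O:4])[CH2:3]1>>CC(C)[C:6](/[CH:8]=[CH:7]/C)=[CH2:3].[C-:5]#[O+:4]`.

As drawn, from left to right, this step is a cheletropic loss of carbon monoxide from a cyclic ketone to a diene.

What stands on each side? On the left is one molecule, the ketone `CC(C)[C:6]1=[CH:8][C@H:7](C)[C:5](=[O:4])[CH2:3]1`, a five-membered ring of C3, C5, C7, C8 and C6, with a ring double bond between C6 and C8 and the carbonyl oxygen O4 on C5. On the right are two molecules: the open-chain diene `C=C(/C=C/C)C(C)C` and carbon monoxide `[C-:5]#[O+:4]`, which is drawn with a triple bond between C5 and O4, a negative formal charge on C5 and a positive one on O4.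

Which bonds are gone? C7-C5 breaks and C3-C5 breaks, and these two losses detach C5 and O4 from the ring carbons.

What becomes of the remaining carbons? C7-C8 rises to a double bond, C6-C3 rises to a double bond, and C8-C6 drops to a single bond.

What does the diene look like at its ends? Its chain consists of C3, C6, C8 and C7 in that sequence, with a methylene end at C3 and with C7-C8 drawn trans. C7 is a stereocentre in the ketone alone.

The energies are electronic, in the gas phase; reaction energies are differences between the separate, relaxed molecules of the two sides; one set of geometries, optimised at B3LYP-D3(BJ)/def2-SVP, serves both levels.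

The reaction energy of this step is 29.4 kcal/mol at B3LYP-D3(BJ)/def2-SVP, 23.0 kcal/mol at B3LYP-D3(BJ)/def2-TZVP: a shift of -6.4 kcal/mol.

Among the 454 steps counted for this class, the shift has a median of -6.3 kcal/mol, eight of ten from -6.9 kcal/mol to -5.6 kcal/mol; this step, one of those counted, lies inside that span.

On a further step of the class, the estimate of the reaction energy at B3LYP-D3(BJ)/def2-TZVP is the value at B3LYP-D3(BJ)/def2-SVP less 6.3 kcal/mol, usually to within 0.7 kcal/mol, as far as that span reaches from the median; what the margin covers is the shift's spread among the counted steps, not the error of either level.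

Applied to this step, the rule turns 29.4 kcal/mol into 23.1 kcal/mol (less 6.3 kcal/mol), where B3LYP-D3(BJ)/def2-TZVP gives 23.0 kcal/mol; the difference, 0.1 kcal/mol, is inside the margin.

How often such an estimate holds was counted on some computed cases of the class; for further cases it may hold less often.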